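Groups at the reacting atoms, read off `CO[C@@H]1[C@@H](C=O)[C@@:7]2(C)[N:3]=[CH:9][C@@H:8]1[N:6]=[N:5]2>>CO[C@@H]1[C@@H](C=O)[C:7](C)=[N:3][CH:9]=[CH:8]1.[N:6]#[N:5]`: C7 bears a methyl group, and the ring carbon next to it bears the formyl group; C8 bears one hydrogen, and the ring carbon next to it bears the methoxy group. As drawn, from left to right, this step is a retro-Diels-Alder loss of dinitrogen from the bicyclic adduct of an azine and an alkene. Reactant first: C7 and C8 are the bridgeheads, joined by three bridges of two atoms each. One bridge is N5 and N6, doubly bonded to each other; one is N3 and C9, also doubly bonded; the third is the saturated pair of carbons with the formyl and methoxy groups. Any two bridges close a six-membered ring. Now the changes: C7-N5 and N6-C8 break, and N5 and N6 leave as `[N:6]#[N:5]`, with N5-N6 as its triple bond. What is new in `CO[C@H]1[CH:8]=[CH:9][N:3]=[C:7](C)[C@@H]1C=O` is a single six-membered ring with N3 in it: C7-N3 rises to a double bond, C9-N3 drops to a single bond, and C8-C9 rises to a double bond. C8 and C9 each bear one hydrogen. Barriers from the reactant at its lowest located minimum, in electronic energy, in the gas phase, on geometries optimised at B3LYP-D3(BJ)/def2-SVP. 6.2 kcal/mol at B3LYP-D3(BJ)/def2-SVP, 9.6 kcal/mol at ωB97M-V/def2-TZVP: this step's barrier moves by +3.4 kcal/mol between the two. Eight of ten of the 376 steps of its class computed alike show a move between +2.8 kcal/mol and +3.8 kcal/mol, with a median of +3.3 kcal/mol: this step lies inside that span. What carries over to a next step computed alike is the barrier at B3LYP-D3(BJ)/def2-SVP plus the class's median, with an allowance of 0.5 kcal/mol, as an estimate of the barrier at ωB97M-V/def2-TZVP: it held in eight of ten or more of these steps. Left as it stands, this step's 6.2 kcal/mol at B3LYP-D3(BJ)/def2-SVP lies 3.4 kcal/mol from its barrier at ωB97M-V/def2-TZVP; the class's median added gives a sum of 9.5 kcal/mol, 0.1 kcal/mol away: within the allowance. This step is not among the 376 steps counted.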